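`C[N+:2](C)([O-:7])[CH2:6][C:5]#[C:8]c1cccc(F)c1`

N2 carries two methyl groups, the oxygen O7 and the methylene carbon C6, and it bears a formal positive charge, with the formal negative charge on O7. C6 is joined to C5, C5 is triply bonded to C8, and C8 carries a phenyl ring with one fluorine on it. The change as drawn is `C[N+:2](C)([O-:7])[CH2:6][C:5]#[C:8]c1cccc(F)c1>>C[N:2](C)[O:7][C:8](c1cccc(F)c1)=[C:5]=[CH2:6]`.

Reading the two sides against each other, C8-O7 forms and C6-N2 breaks. N2 is left neutral, with the two methyl groups and O7 as its neighbours. C8 keeps the ring and now carries oxygen as well. The triple bond C8-C5 is drawn double on the right, and C5-C6 rises to a double bond, so C5 stands between two double bonds and C6 ends as a terminal methylene. As drawn, from left to right, this step is a [2,3] shift of propargylamine N-oxides to O-allenyl hydroxylamines.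

Two questions are open. How high is the saddle point between these two structures, and how far does that number differ from one level of theory to the next?

The saddle point and the minima on both sides were optimised at B3LYP-D3(BJ)/def2-SVP, and every other level below is a single point on those geometries. For the energies of this step, unless something else is named, barriers are counted from the reactant at its lowest located minimum and given in electronic energy, in the gas phase, at B3LYP-D3(BJ)/def2-SVP. The geometry's own level gives a 12.3 kcal/mol barrier above the reactant at its lowest located minimum, in electronic energy at B3LYP-D3(BJ)/def2-SVP in the gas phase. Between the two ends of the step stands a -19.7 kcal/mol reaction energy between the reactant and the product, each at its lowest located minimum, in electronic energy at B3LYP-D3(BJ)/def2-SVP in the gas phase.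

What comes out with another functional and a new basis set, at PBE0-D3(BJ)/def2-TZVP? The saddle point now stands at an 18.5 kcal/mol barrier above the reactant at its lowest located minimum, in electronic energy at PBE0-D3(BJ)/def2-TZVP//B3LYP-D3(BJ)/def2-SVP in the gas phase. The two ends are separated by a -13.4 kcal/mol reaction energy between the reactant and the product, each at its lowest located minimum, in electronic energy at PBE0-D3(BJ)/def2-TZVP//B3LYP-D3(BJ)/def2-SVP in the gas phase. In electronic energy in the gas phase, the change from B3LYP-D3(BJ)/def2-SVP to PBE0-D3(BJ)/def2-TZVP//B3LYP-D3(BJ)/def2-SVP raises the barrier, counted from the reactant at its lowest located minimum, by 6.2 kcal/mol.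

Which numbers belong to ωB97M-V/def2-TZVP, with its basis set unchanged from the last case? The saddle point stands at a 21.8 kcal/mol barrier above the reactant at its lowest located minimum, in electronic energy at ωB97M-V/def2-TZVP//B3LYP-D3(BJ)/def2-SVP in the gas phase. The two ends show a -13.8 kcal/mol reaction energy between the reactant and the product, each at its lowest located minimum, in electronic energy at ωB97M-V/def2-TZVP//B3LYP-D3(BJ)/def2-SVP in the gas phase. In electronic energy in the gas phase, the change from B3LYP-D3(BJ)/def2-SVP to ωB97M-V/def2-TZVP//B3LYP-D3(BJ)/def2-SVP raises the barrier, counted from the reactant at its lowest located minimum, by 9.5 kcal/mol.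

One level remains, ωB97X-D/6-311+G(d,p), and it brings a basis set of another family. What does the step come to there? The saddle point has a 21.7 kcal/mol barrier above the reactant at its lowest located minimum, in electronic energy at ωB97X-D/6-311+G(d,p)//B3LYP-D3(BJ)/def2-SVP in the gas phase. For the two ends the calculation has a -11.9 kcal/mol reaction energy between the reactant and the product, each at its lowest located minimum, in electronic energy at ωB97X-D/6-311+G(d,p)//B3LYP-D3(BJ)/def2-SVP in the gas phase. In electronic energy in the gas phase, the change from B3LYP-D3(BJ)/def2-SVP to ωB97X-D/6-311+G(d,p)//B3LYP-D3(BJ)/def2-SVP raises the barrier, counted from the reactant at its lowest located minimum, by 9.4 kcal/mol.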